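I start at the reactant end, with two separate molecules and every bond as drawn. The step on the table is `Fc1cccc([N:1]=[N+:9]=[N-:5])c1.O=C1OC(=O)[CH:3]=[CH:7]1>>O=C1OC(=O)[C@@H:3]2[N:5]=[N:9][N:1](c3cccc(F)c3)[C@H:7]12`. The step drawn here, read from left to right, is a 1,3-dipolar cycloaddition of an azide to an alkene. I take the left side. The chain runs N1, N9, N5. N1 carries a benzene ring with fluorine in the meta position. N9 is the central nitrogen and holds the positive formal charge. N5 is the terminal nitrogen and holds the negative formal charge. The second molecule is a five-membered ring with one ring oxygen and two carbonyl groups. C3 and C7 are the two carbons of its double bond, and each carries one hydrogen.

Now the right side. N1-C7 forms. N5-C3 forms. A new ring of five atoms closes through N1, N9, N5, C3 and C7, and it shares C3-C7 with the old ring. C3-C7 drops to a single bond. N1-N9 drops to a single bond. The drawn product carries no formal charges. That is my list of changes, and I commit to it.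

Next I fix my terms. The setting, unless another is named: electronic energy, B3LYP-D3(BJ)/def2-SVP, the gas phase, with a barrier measured from the complex of the two partners. Bond orders are Wiberg bond orders in the IAO basis.

I turn to the atom pairs that matter, N1 with C7 and N5 with C3. 24% into the stretch of the path in which the bonds change, the electronic energy at B3LYP-D3(BJ)/def2-SVP in the gas phase stands at 12.4 kcal/mol above the complex of the two partners; N1-C7 is 2.31 Å long (bond order 0.14), N5-C3 is 2.39 Å long (0.13).

I follow the path on towards its summit. Where does the transition state lie? The transition state is reached at 51% of the stretch of the path in which the bonds change. How high is that summit? The calculation finds a barrier that comes to 17.8 kcal/mol in electronic energy above the complex of the two partners at B3LYP-D3(BJ)/def2-SVP in the gas phase. Beside it stands a barrier that comes to 21.7 kcal/mol in electronic energy above the complex of the two partners at ωB97M-V/def2-TZVP//B3LYP-D3(BJ)/def2-SVP in the gas phase.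

I stay at the summit and compare the two new bonds. Which of them has come further there? At the transition state, N5-C3 and N1-C7 are about equally far along. And how far have they come by bond order? The two forming bonds have made 40% of their change in bond order at the transition state, on average: by that measure (under 40% early, over 60% late) it is central; where it lies on the way, in per cent of the stretch, is another measure.

One summit point still leaves the whole course of the two bonds open. Do N1-C7 and N5-C3 change together or one after the other? Along the path N5-C3 and N1-C7 change together. Along the path the bonds change in one stage.

I go past the summit now and return to the same two pairs, N1 with C7 and N5 with C3. 96% into the stretch of the path in which the bonds change, the electronic energy at B3LYP-D3(BJ)/def2-SVP in the gas phase stands at 5.9 kcal/mol below the complex of the two partners; N1-C7 is 1.57 Å long (bond order 0.88), N5-C3 is 1.58 Å long (0.91).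

The path goes on beyond the point at 96% of that stretch: the energy there is still 9.4 kcal/mol above the minimum at the product end of the path. The calculation gives a reaction energy of -15.3 kcal/mol in electronic energy between the minima at the two ends of the path at B3LYP-D3(BJ)/def2-SVP in the gas phase.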